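Let us put on the board what the forecaster could see, and what it could not. It had the two drawn structures, the list of bonds that change, the method and the medium. It had no energy, no length and no bond order from the calculation. The reactant is `C[C:6](C)=[CH:8][NH:5][CH:7](C)[NH:2]C` and the product is `C[C:6](C)(/[CH:8]=[NH+:5]\[CH-:7]C)[NH:2]C`.

We read the drawing before anything else. N2 carries a methyl group and a hydrogen, and in the reactant it is bonded to C7. C7 also bears a methyl group and is bonded to N5. N5 is bonded to C8, and C8 is double-bonded to C6, which carries two methyl groups. In the product N2 sits on C6. The bond N2-C6 forms and the bond C7-N2 breaks. The double bond C6-C8 drops to a single bond, and C8-N5 rises to a double bond. The product is drawn with a positive formal charge on N5 and a negative one on C7. The reacting atoms N2, C7, N5, C8 and C6 close a ring of five atoms at the transition state.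

Now the forecast. The forecaster pictured N2 bridging C7 and C6 while it migrates across the chain. It reasoned that a neutral reactant would be turned into a species with separated charges and that no solvent would be there to help. It thought that the methyl group and the hydrogen on C7 would do nothing to spread the negative charge. It argued that the conjugation of the double bond with N5 would be lost. It expected some help from the lone pair on N5. From all this the forecaster concluded that the step should cost energy overall and that the barrier should be large. It inferred that the transition state should be late and should look like the product. For the geometry it expected the breaking bond to be well stretched, and it guessed that the forming bond would be somewhat the shorter of the two.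

So we turn to the optimised saddle point, and we begin with the geometry. For the new bond we find N2-C6 at 1.52 Å at the transition state, beside N2-C6 at 1.48 Å at the product end of the path. On this distance, the blind forecast of 2.05 Å for N2-C6 at the transition state was 0.53 Å too long. The old bond starts with C7-N2 at 1.46 Å at the reactant end of the path, and at the saddle point we find C7-N2 at 1.76 Å at the transition state. The forecast of 2.15 Å for C7-N2 was 0.39 Å too long.

Lengths are one measure of how far a bond has come, and bond orders are another. A word on what we mean: by bond order is meant the Wiberg bond order in the IAO basis, by charge the IAO charge, at B3LYP-D3(BJ)/def2-SVP. The saddle point has an N2-C6 bond order of 0.90 at the transition state and a C7-N2 bond order of 0.59. Counted as progress, N2-C6 has made 93% of its change in bond order, while C7-N2 has made 41% of its change in bond order. Along the whole path the path has a single stage, and along the path N2-C6 changes before C7-N2. Two other bonds can be asked about as well: there is a C7-N5 bond order of 1.25 at the transition state and a C6-C8 bond order of 1.00. The migrating nitrogen is also worth a look in the charges, where we have -0.41 e on N2 at the reactant end of the path and -0.17 e on N2 at the transition state. For the forming and breaking pair as a whole, the two forming and breaking bonds have made 67% of their change in bond order on average. As to where the saddle point lies on the path, the blind forecast that the transition state would be late holds: the saddle point is late.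

That leaves the energies, and we fix the convention before we write one down: the level is ωB97M-V/def2-TZVP//B3LYP-D3(BJ)/def2-SVP in the gas phase and the energies are given in electronic energy, unless something else is named; a barrier is counted from the minimum at the reactant end of the path. Between the two ends of the path the calculation gives a reaction energy in electronic energy between the minima at the two ends of the path at ωB97M-V/def2-TZVP//B3LYP-D3(BJ)/def2-SVP in the gas phase that comes to 38.9 kcal/mol. How high is the climb to the saddle point? We obtain a barrier of 66.6 kcal/mol in electronic energy above the minimum at the reactant end of the path at ωB97M-V/def2-TZVP//B3LYP-D3(BJ)/def2-SVP in the gas phase. Against that height, the blind forecast of 45.0 kcal/mol for the barrier in electronic energy above the minimum at the reactant end of the path at ωB97M-V/def2-TZVP//B3LYP-D3(BJ)/def2-SVP in the gas phase was 21.6 kcal/mol too low.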